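`CC(C)(C)OC[C:6]#[CH:9].C[S:4][OH:7]>>CC(C)(C)OC/[CH:6]=[CH:9]/[S@:4](C)=[O:7]`

`COC(=O)CC[C:6]#[CH:9].C[S:4][OH:7]>>COC(=O)CC/[CH:6]=[CH:9]/[S@@:4](C)=[O:7]`

The two reactions drawn here belong to one class: read from left to right, each is a syn addition of a sulfenic acid to an alkyne over five centres, giving the vinyl sulfoxide.

The tert-butoxy member and the (methoxycarbonyl)methyl member share their partner and their reacting atoms. The partner is methanesulfenic acid: a methyl group on S4, O7 on the sulfur, and H7 on that oxygen. Each alkyne is terminal: C9 is the end carbon and carries one hydrogen, and C6 is the inner carbon and carries a methylene. In both reactions two bonds form and one breaks. O7-H7 breaks, C6-H7 forms at the inner carbon, and C9-S4 forms at the end carbon. C6-C9, a triple bond in the alkyne, is a double bond in the product. O7 stays on S4 as the sulfoxide oxygen, and S4-O7 goes from a single to a double bond as drawn. The one group that changes hangs on the methylene: tert-butoxy, joined through its oxygen, in the tert-butoxy member, and (methoxycarbonyl)methyl, joined through a second methylene, in the (methoxycarbonyl)methyl member. C6 is a reacting atom, the methylene next to it makes and breaks no bond, and the changed group stands beyond that methylene. Each product is a vinyl sulfoxide, with S4 on C9, the former H7 on C6, and S4 and the methylene drawn trans across the double bond.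

Every barrier below is computed at B3LYP-D3(BJ)/def2-SVP in the gas phase; a gap is called only where it is larger than 1.0 kcal/mol; both kinds of energy are computed on one set of geometries, optimised at B3LYP-D3(BJ)/def2-SVP, with the harmonic frequencies from there; a barrier means, for both members, the height above the separated molecules; 298.15 K and 1 atm, ideal gas, are the conditions of the free energies; at the saddle point the two molecules move as one: of two molecules' translation and rotation only one molecule's is left, and the free energy counts that loss where the electronic energy does not.

In electronic energy, the tert-butoxy member has a barrier of 6.3 kcal/mol and the (methoxycarbonyl)methyl member one of 6.8 kcal/mol; with 0.5 kcal/mol between the two, the barriers are too close to call.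

In free energy the barrier is 17.9 kcal/mol for the tert-butoxy member and 20.1 kcal/mol for the (methoxycarbonyl)methyl member, a gap of 2.2 kcal/mol with the tert-butoxy member as the lower.

Between electronic energy and free energy the two barriers move by +11.6 kcal/mol (the tert-butoxy member) and +13.3 kcal/mol (the (methoxycarbonyl)methyl member); the gap, the (methoxycarbonyl)methyl member's barrier less the tert-butoxy member's, goes from +0.5 kcal/mol to +2.2 kcal/mol: a move of 1.7 kcal/mol.

With 274 pairs of 197 reactions of this class counted, the sizes of the moves have these medians: 10.3 kcal/mol for a barrier, 0.3 kcal/mol for a gap; for eight of ten gaps the move is 0.7 kcal/mol or less; where the gap is called in electronic energy, in 119 pairs, the order holds in free energy in 101, turns in none and is too close to call in 18; this pair is one of those counted.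

With a further pair of the class in view, the gap in free energy is estimated as the gap in electronic energy, plus or minus 0.7 kcal/mol in eight cases of ten; a barrier by itself moves by 10.3 kcal/mol in the median, at least twice as far as a gap (0.3 kcal/mol); these numbers are on the change of the kind of energy alone, not on how true the harmonic treatment is.

This pair's gap moves by 1.7 kcal/mol, beyond the allowance of 0.7 kcal/mol; and an order that cannot be called in electronic energy is called in free energy: the lower barrier is the tert-butoxy member's.

How often such an estimate holds was counted on some computed cases of the class; for further cases it may hold less often.

Outside that comparison, on the same geometries, the more reliable ωB97M-V/def2-TZVP gives electronic barriers of 12.8 kcal/mol for the tert-butoxy member and 14.7 kcal/mol for the (methoxycarbonyl)methyl member. By those values the tert-butoxy member has the lower barrier.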